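The forecaster had the two drawn structures, the list of bonds that change, and the method to be used. It had no energy, no distance and no picture of the saddle point. The starting ring is `c1c[nH]cn1`, a neutral five-membered ring with two nitrogens, and the product is `[C-]1=CN=C[NH2+]1`. With labels the step reads `c1n[cH:9][nH:6][cH:4]1>>C1=[C-:4][NH2+:6][CH:9]=N1`. H4 sits on C4, the ring carbon next to N6, and N6 already carries a hydrogen of its own. C4-H4 breaks and N6-H4 forms. In the product N6 holds two hydrogens and a formal positive charge, and C4 is left bare with a formal negative charge. No second molecule takes part, so H4, C4 and N6 make a ring of three atoms as the hydrogen crosses.

The forecaster reasoned that a hydrogen crossing a single ring bond through a three-membered arrangement would travel by the least helpful geometry for such a transfer. It thought that the step should cost energy, since a neutral ring would give up part of its stabilisation and would separate charge. The forecaster argued that the reverse shift should also carry a barrier of its own, because the lone pair left on carbon was thought to be poorly lined up with the moving hydrogen. The forecaster concluded that the forward barrier would be the two contributions stacked on each other. It expected a saddle point that would look like the product, because the step was expected to cost energy. Both distances to H4 should, in the forecaster's view, be stretched beyond normal bonds, with the hydrogen expected to lean toward nitrogen.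

Now the geometry from the calculation. The hydrogen starts with C4-H4 at 1.09 Å at the reactant end of the path. The saddle point shows 1.15 Å for N6-H4 and 1.44 Å for C4-H4 at the transition state. Once the shift is over, the new bond settles as N6-H4 at 1.03 Å at the product end of the path. As for the course of the shift, the path runs in one stage.

A word on the bookkeeping of electrons: the charges are IAO charges and the bond orders are of Wiberg's kind, in the IAO basis, at B3LYP-D3(BJ)/def2-SVP. On that footing, the two forming and breaking bonds have made 65% of their change in bond order on average at the transition state. The calculation also gives C4 with a charge of -0.13 e at the reactant end of the path, and then at the top of the path C4 with a charge of -0.33 e at the transition state and H4 with a charge of 0.30 e.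

That leaves the cost. For the energies, what follows is electronic energy at ωB97M-V/def2-TZVP on geometries from B3LYP-D3(BJ)/def2-SVP in the gas phase wherever nothing else is named, with each barrier counted from the minimum at the reactant end of the path. The calculation gives a barrier of 92.8 kcal/mol in electronic energy above the minimum at the reactant end of the path at ωB97M-V/def2-TZVP//B3LYP-D3(BJ)/def2-SVP in the gas phase. The far side of the path lies at a reaction energy of 81.4 kcal/mol in electronic energy between the minima at the two ends of the path at ωB97M-V/def2-TZVP//B3LYP-D3(BJ)/def2-SVP in the gas phase.

The guesses can now be taken one at a time. On the height of the climb, the blind forecast of 67.0 kcal/mol for the barrier in electronic energy above the minimum at the reactant end of the path at ωB97M-V/def2-TZVP//B3LYP-D3(BJ)/def2-SVP in the gas phase came out 25.8 kcal/mol too low. On the new bond to nitrogen, the blind forecast of 1.31 Å for N6-H4 at the transition state came out 0.16 Å too long. On the old bond to carbon, the forecast of 1.38 Å for C4-H4 came out 0.06 Å too short, which counts as a hit. On where the saddle point sits along the path, the blind forecast that the transition state would be late holds: the saddle point is late.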